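`C[S:1]CC1CCC1.CC(=O)[CH2:8][Br:3]`

The sulfur S1 of `CSCC1CCC1` carries a methyl group and a methylene group that leads to a saturated carbon ring. That ring has four members. In `CC(=O)[CH2:8][Br:3]`, the carbon C8 is a methylene group with the bromine Br3 on one side and a carbonyl group on the other. The reaction as drawn is `C[S:1]CC1CCC1.CC(=O)[CH2:8][Br:3]>>CC(=O)[CH2:8][S@+:1](C)CC1CCC1.[Br-:3]`. The step drawn here, read from left to right, is a bimolecular alkylation of a sulfide by an alkyl halide to a sulfonium salt. The new bond S1-C8 forms and the bond C8-Br3 breaks in the same step. Sulfur ends up bonded to three carbon atoms with a formal positive charge, and the bromine departs as bromide with a formal negative charge.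

One saddle point can be quoted with several numbers, each correct for its own convention. How high does this saddle point stand? From which starting point is its height counted, how far does the number move with the level of theory, and what does the surrounding medium contribute? In what comes next, the level is ωB97M-V/def2-TZVP//B3LYP-D3(BJ)/ma-def2-SVP (with p functions on hydrogen) in a conductor-like polarizable continuum model of acetonitrile and the energies are given in electronic energy, unless something else is named; a barrier is counted from the separated molecules; the geometries were optimised in that medium too. The calculation finds a barrier of 13.2 kcal/mol in electronic energy above the separated molecules at ωB97M-V/def2-TZVP//B3LYP-D3(BJ)/ma-def2-SVP (with p functions on hydrogen) in a conductor-like polarizable continuum model of acetonitrile.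

Separated molecules are one possible zero. The minimum at the reactant end of the path is another, and there the two partners sit in a complex. The same saddle point then carries a barrier of 17.0 kcal/mol in electronic energy above the complex of the two partners at ωB97M-V/def2-TZVP//B3LYP-D3(BJ)/ma-def2-SVP (with p functions on hydrogen) in a conductor-like polarizable continuum model of acetonitrile. How far apart do the two zeros lie where the geometries were optimised? Counted from the complex of the two partners the barrier in electronic energy at B3LYP-D3(BJ)/ma-def2-SVP (with p functions on hydrogen) in a conductor-like polarizable continuum model of acetonitrile is 4.8 kcal/mol higher than counted from the separated molecules. The depth of the complex is no sharp number here: in a double-zeta basis close partners borrow each other's basis functions, and that lowers both the complex and the transition state by a few kcal/mol against the separated molecules.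

The next variable is the level of theory, with the structures held fixed. On the geometries optimised at B3LYP-D3(BJ)/ma-def2-SVP (with p functions on hydrogen), the saddle point's and those of the minima on both sides, the barrier in electronic energy above the separated molecules in a conductor-like polarizable continuum model of acetonitrile comes to 5.5 kcal/mol at B3LYP-D3(BJ)/ma-def2-SVP (with p functions on hydrogen), 5.8 kcal/mol at B3LYP-D3(BJ)/def2-TZVP, 8.5 kcal/mol at PBE0-D3(BJ)/def2-TZVP and 13.2 kcal/mol at ωB97M-V/def2-TZVP.

The surroundings of the reacting pair come last. Going from the gas phase to a conductor-like polarizable continuum model of dichloromethane at B3LYP-D3(BJ)/ma-def2-SVP (with p functions on hydrogen), both on the geometries optimised in a conductor-like polarizable continuum model of acetonitrile, in electronic energy, lowers the barrier, counted from the separated molecules, by 5.9 kcal/mol. In the same comparison, going from the gas phase to a conductor-like polarizable continuum model of acetonitrile at B3LYP-D3(BJ)/ma-def2-SVP (with p functions on hydrogen), both on the geometries optimised in a conductor-like polarizable continuum model of acetonitrile, in electronic energy, lowers the barrier, counted from the separated molecules, by 6.8 kcal/mol. For the third medium, going from the gas phase to a conductor-like polarizable continuum model of water at B3LYP-D3(BJ)/ma-def2-SVP (with p functions on hydrogen), both on the geometries optimised in a conductor-like polarizable continuum model of acetonitrile, in electronic energy, lowers the barrier, counted from the separated molecules, by 6.9 kcal/mol.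

The step has a reaction energy in electronic energy between the minima at the two ends of the path at B3LYP-D3(BJ)/ma-def2-SVP (with p functions on hydrogen) in a conductor-like polarizable continuum model of acetonitrile that comes to -7.3 kcal/mol. It also has a reaction energy in electronic energy between the minima at the two ends of the path at ωB97M-V/def2-TZVP//B3LYP-D3(BJ)/ma-def2-SVP (with p functions on hydrogen) in a conductor-like polarizable continuum model of acetonitrile that comes to -7.3 kcal/mol.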